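Which bonds change in the step `F[B-:2](F)([CH2:4][CH:9]=[CH2:8])[N+:3](C1CC1)=[CH2:6]>>F[B:2](F)[N:3](C1CC1)[CH2:6][CH2:8][CH:9]=[CH2:4]`, and what barrier does the calculation give for it? In `[CH2:8]=[CH:9][CH2:4][B-:2](F)(F)[N+:3](=[CH2:6])C1CC1`, B2 bears two fluorine atoms and the allyl chain through C4, and it is bonded to N3; N3 bears a cyclopropyl group and is doubly bonded to the methylene carbon C6. The product is `[CH2:4]=[CH:9][CH2:8][CH2:6][N:3]([B:2](F)F)C1CC1`. As drawn, from left to right, this step is a transfer of the allyl group from boron to the imine carbon within the adduct of an allylborane with an imine, over a ring of six, giving an aminoborane. The formal negative charge stands on B2 and the formal positive charge on N3, and the product carries neither. The allyl chain runs from C4 through C9 to C8, with a double bond between C9 and C8, so C8 is its terminal methylene and C4 the methylene on boron. The new bond C8-C6 forms at that terminal methylene, and C4-B2 breaks at the other end of the chain. C8-C9 drops to a single bond, C9-C4 rises to a double bond, and N3-C6 drops to a single bond. C4 ends as a terminal methylene, and C6 and C8 stand as two adjacent methylene groups between N3 and C9. B2 ends with three bonds, two to fluorine and one to N3. No structure was relaxed in a solvent model: each such model acts on the gas-phase geometries as they are; as its zero a barrier has the reactant at its lowest located minimum; every barrier here is an electronic energy at B3LYP-D3(BJ)/def2-SVP. From the gas phase to a conductor-like polarizable continuum model of acetonitrile this step's barrier goes from 11.5 kcal/mol to 14.3 kcal/mol, and the shift is +2.8 kcal/mol. Among the steps counted for the class, 192 in all, eight of ten shifts lie from +1.1 kcal/mol to +3.1 kcal/mol, around a median of +2.0 kcal/mol; this step, itself counted, lies within that span. For a further step that belongs to this class, its barrier in the gas phase plus 2.0 kcal/mol stands for the one in the conductor-like model of acetonitrile, in most cases within 1.1 kcal/mol, the farthest that the span runs from its median; the margin takes up the spread of the shift: how near a continuum model comes to a real solvent is another matter; more than half of the median shift is margin here (1.1 kcal/mol of 2.0 kcal/mol): the direction carries to a further step, the size much less so. Carried out on this step, the rule gives 11.5 kcal/mol plus 2.0 kcal/mol, that is 13.5 kcal/mol; the calculation in the conductor-like model of acetonitrile gives 14.3 kcal/mol, so that 0.8 kcal/mol lies between the two, inside the margin; had nothing been added, 2.8 kcal/mol would lie between the two.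

How often such an estimate holds was counted on some computed cases of the class; for further cases it may hold less often.

The transition state computed for this step is a boat.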